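Before trusting a barrier, ask what changes. In `C=[CH:7][O:1][NH:8]N>>C=[CH:7][N@@H+:8](N)[O-:1]` the reactant `C=[CH:7][O:1][NH:8]N` has the vinyl carbon C7 bonded to O1, and O1 bonded to N8, which also carries an amino group. In the product `C=[CH:7][N@@H+:8](N)[O-:1]` the same carbon sits on N8, and O1 remains on N8 alone, drawn with a negative formal charge beside a positive one on nitrogen. Two bonds are involved: N8-C7 forms, and C7-O1 breaks. C7, O1 and N8 are the three reacting atoms, and they close a ring of three atoms at the transition state. Which other reactions change the same bonds, and what do they have in common?

What makes these reactions one class: N8-C7 forms, and C7-O1 breaks; one reactant molecule; the RGD1 data set, computed anew at B3LYP-D3(BJ)/def2-SVP. Nothing else is shared by rule. The numbers of the class are counted over the 32 reactions of this class from the RGD1 data set that we have computed anew, each with a path of our own that joins its two ends.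

What has to be known next is geometry. How far apart are the reacting atoms at the saddle points of that set? The collected structures show a median N8-C7 length of 1.66 Å at the transition states of the class and a median C7-O1 length of 1.76 Å. What does that imply for a reaction held out of the count? For the forming bond, the class card's estimate of 1.71 Å for N8-C7 at the transition state, made without this reaction, came out 0.14 Å too long. For the breaking bond, the class card's estimate of 1.80 Å for C7-O1 at the transition state, made without this reaction, came out 0.15 Å too long. The optimised saddle point of this reaction itself has N8-C7 at 1.57 Å and C7-O1 at 1.65 Å at the transition state.

Lengths alone do not say how far a bond has changed, so a measure is needed: the bond orders are of Wiberg's kind, in the IAO basis, at B3LYP-D3(BJ)/def2-SVP. Which of the two bonds has come further? By that measure, at the transition state, N8-C7 is further along than C7-O1. And where on the path does the structure lie? Here the saddle point is late.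

Only now the energies, and a sceptic asks what kind they are before reading one. Throughout, energies are given in electronic energy at ωB97M-V/def2-TZVP//B3LYP-D3(BJ)/def2-SVP in the gas phase, unless something else is named, and a barrier is counted from the minimum at the reactant end of the path.

How high do the barriers of the set lie? The anchor is a median barrier of the class of 52.5 kcal/mol in electronic energy above the minimum at the reactant end of the path. Toward the upper end of the spread stands a 90th-percentile barrier of the class of 74.7 kcal/mol. The two ends of the paths are separated by a median reaction energy of the class of 21.4 kcal/mol in electronic energy.

What does such a median say about one reaction that it has not seen? In this test, the class card's estimate of 52.5 kcal/mol for the barrier in electronic energy above the minimum at the reactant end of the path at ωB97M-V/def2-TZVP//B3LYP-D3(BJ)/def2-SVP in the gas phase, made without this reaction, came out 4.6 kcal/mol too low. How reliable is that way of estimating across the set? The check yields a mean absolute error of 7.2 kcal/mol for the card's own estimate of the barrier in electronic energy (the median of the other members), each member left out in turn. Counted another way, for 28% of the members the left-out estimate lies within two kcal/mol of the calculated barrier.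

What remains is the case's own result. For the product end, the calculation finds a reaction energy of 21.2 kcal/mol in electronic energy between the minima at the two ends of the path at ωB97M-V/def2-TZVP//B3LYP-D3(BJ)/def2-SVP in the gas phase. The climb from `C=CONN` to the three-atom saddle point comes out as a 57.1 kcal/mol barrier in electronic energy above the minimum at the reactant end of the path at ωB97M-V/def2-TZVP//B3LYP-D3(BJ)/def2-SVP in the gas phase.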